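`CC(C)[C:6](C)=[C:9]=O.CC(C)[CH:4]=[O:8]>>CC(C)[C@:6]1(C)[C:9](=O)[O:8][C@@H:4]1C(C)C`

`CC(C)[C:6](C)=[C:9]=O.C1CC1[CH:4]=[O:8]>>CC(C)[C@@:6]1(C)[C:9](=O)[O:8][C@H:4]1C1CC1`

The two reactions drawn here belong to one class: read from left to right, each is a [2+2] cycloaddition of a ketene with a carbonyl compound to a beta-lactone.

In both the isopropyl member and the cyclopropyl member the ketene is one and the same molecule, and its partner is an aldehyde. In the ketene, C6 carries a methyl group and an isopropyl group and is double-bonded to C9, which is double-bonded in turn to the ketene oxygen. In the aldehyde, C4 carries one hydrogen and is double-bonded to O8. The bond changes are identical in the two members. The new bond C6-C4 joins the substituted ketene carbon to the aldehyde carbon, and the new bond C9-O8 joins the other ketene carbon to the aldehyde oxygen. C6-C9 drops to a single bond, and C4-O8 drops to a single bond; neither link is severed. The one group that is changed is the substituent on C4: an isopropyl group in the isopropyl member, a cyclopropyl group in the cyclopropyl member. It sits directly on an atom that gains a bond. Each product is a beta-lactone, a four-membered ring of three carbons and one oxygen. C6, C9, O8 and C4 make up that ring; C9 keeps the former ketene oxygen as a carbonyl oxygen outside the ring, C6 keeps its methyl and isopropyl groups, and C4 keeps its hydrogen and the changed group.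

Both media are asked on one set of geometries, optimised in the gas phase; the barriers are told in electronic energy, all of them at B3LYP-D3(BJ)/def2-SVP; two barriers that lie 1.0 kcal/mol or less apart count as too close to call; the two barriers have one kind of zero: the separated molecules.

The isopropyl member's barrier stands at 22.9 kcal/mol and the cyclopropyl member's at 22.0 kcal/mol in the gas phase; the gap, 0.9 kcal/mol, is too close to call.

For the isopropyl member the barrier in a conductor-like polarizable continuum model of toluene is 23.0 kcal/mol, for the cyclopropyl member it is 20.7 kcal/mol; the gap is 2.3 kcal/mol, and the lower barrier is the cyclopropyl member's.

The barriers move by +0.1 kcal/mol for the isopropyl member and by -1.3 kcal/mol for the cyclopropyl member between the gas phase and the conductor-like model of toluene; the gap, the cyclopropyl member's barrier less the isopropyl member's, goes from -0.9 kcal/mol to -2.3 kcal/mol: a move of 1.4 kcal/mol.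

Over 458 counted pairs, made of 356 reactions of this class, the median size of a barrier's move is 0.5 kcal/mol, that of a gap's move 0.3 kcal/mol; 0.7 kcal/mol or less holds for eight of ten gaps; where the gap is called in the gas phase, in 335 pairs, the order holds in the conductor-like model of toluene in 318, turns in none and is too close to call in 17; this pair is among those counted.

When a further pair of the class is taken up, take the gap in the gas phase as the estimate of the gap in the conductor-like model of toluene, usually to within 0.7 kcal/mol; the barriers themselves move somewhat further: 0.5 kcal/mol in the median against 0.3 kcal/mol, less than twice as far; what is counted is how the change of medium carries through a pair, not the error of the continuum model.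

Worked on this pair: a move of 1.4 kcal/mol, beyond the 0.7 kcal/mol that eight of ten keep; the order of the two is too close to call in the gas phase and called in the conductor-like model of toluene, with the cyclopropyl member the lower.

How often such an estimate holds was counted on some computed cases of the class; for further cases it may hold less often.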